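`FC(F)[CH2:7][OH:8].N#Cc1cccc([CH:5]=[O:1])c1`

C7 of `FC(F)[CH2:7][OH:8]` carries O8, H7 and a difluoromethyl group. In the aldehyde `N#Cc1cccc([CH:5]=[O:1])c1` C5 carries a 3-cyanophenyl group, and in `Clc1ccccc1[CH:5]=[O:1]` it carries a 2-chlorophenyl group. Both reactions are the same exchange, drawn here for the first member: `FC(F)[CH2:7][OH:8].N#Cc1cccc([CH:5]=[O:1])c1>>FC(F)[CH:7]=[O:8].N#Cc1cccc([CH2:5][OH:1])c1`. H7-C5 and H8-O1 form, H7-C7 and O8-H8 break. C5-O1 drops to a single bond and C7-O8 rises to a double bond. The one change is the aryl group on C5, an atom that gains a bond; the cyano group and the chlorine sit further off, on the ring.

From the structures one would expect the fluorines near C7 to make the alcohol a reluctant source of hydride. The forecaster reasoned that the barrier should then be sensitive to how electrophilic the carbonyl at C5 is. It reasoned that the meta cyano group should make C5 a better hydride acceptor and should help spread charge on O1. The forecaster judged the ortho chlorine a weaker acceptor in net effect, and it thought that its closeness to the carbonyl would twist the carbonyl slightly out of conjugation. The forecaster expected the 3-cyanophenyl member to have the lower barrier, and it guessed a gap between the two.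

The level is ωB97M-V/def2-TZVP//B3LYP-D3(BJ)/def2-SVP in the gas phase, the energies are given in electronic energy and a barrier is counted from the separated molecules, unless something else is named. The blind forecast that the 3-cyanophenyl member would have the lower barrier does not hold: the barrier in electronic energy above the separated molecules at ωB97M-V/def2-TZVP//B3LYP-D3(BJ)/def2-SVP in the gas phase for the 2-chlorophenyl member, 31.6 kcal/mol, is lower than that for the 3-cyanophenyl member, 34.3 kcal/mol. Concerning the size of the gap, the blind forecast of 1.5 kcal/mol for the gap by which the 3-cyanophenyl member would lie below the other, both barriers taken in electronic energy above the separated molecules at ωB97M-V/def2-TZVP//B3LYP-D3(BJ)/def2-SVP in the gas phase, came out 4.2 kcal/mol too large. From one member to the other, the barrier in electronic energy above the separated molecules at ωB97M-V/def2-TZVP//B3LYP-D3(BJ)/def2-SVP in the gas phase of the 2-chlorophenyl member lies 2.7 kcal/mol below that of the 3-cyanophenyl member.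

What do the two transition states look like? By bond order is meant the Wiberg bond order in the IAO basis, at B3LYP-D3(BJ)/def2-SVP. C5 carries the varied group. The next bonds to ask about are those of H7. H7-C7 and H7-C5 are about equally far along at the transition state of the 3-cyanophenyl member, and at the transition state of the 2-chlorophenyl member, H7-C7 and H7-C5 are about equally far along. Then the two bonds of H8: H8-O1 and O8-H8 are about equally far along at the transition state of the 3-cyanophenyl member, and at the transition state of the 2-chlorophenyl member, H8-O1 and O8-H8 are about equally far along. Across the pair, the two members are about the same in the H7-C5 distance, the H8-O1 distance, the H7-C7 distance, the O8-H8 distance, the share of its change in bond order that H7-C5 has made, the share of its change in bond order that H8-O1 has made, the share of its change in bond order that H7-C7 has made and the share of its change in bond order that O8-H8 has made, all at the transition state. The transition state is central in both members.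

Where does the step end? The calculation closes the first path with a reaction energy for the 3-cyanophenyl member of 10.0 kcal/mol in electronic energy between the separate, relaxed molecules of the two sides at ωB97M-V/def2-TZVP//B3LYP-D3(BJ)/def2-SVP in the gas phase. The 2-chlorophenyl aldehyde comes to a reaction energy for the 2-chlorophenyl member of 9.0 kcal/mol in electronic energy between the separate, relaxed molecules of the two sides at ωB97M-V/def2-TZVP//B3LYP-D3(BJ)/def2-SVP in the gas phase.

One question remains: how far does the effect hang on the level? Computed at the level of the geometries, the barrier in electronic energy above the separated molecules at B3LYP-D3(BJ)/def2-SVP in the gas phase for the 3-cyanophenyl member, 25.6 kcal/mol, is higher than that for the 2-chlorophenyl member, 22.7 kcal/mol.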